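The reaction as drawn, `c1cncc([C:2]([S:8][CH2:3][CH:9]=[CH2:5])=[CH2:1])c1>>c1cncc([C:2](=[S:8])[CH2:1][CH2:5][CH:9]=[CH2:3])c1`, places a pyridine ring directly on C2, the carbon that also bears the sulfur S8 and the doubly bonded methylene end C1. The step drawn here, read from left to right, is a Claisen-type [3,3]-sigmatropic rearrangement of an allyl vinyl or allyl aryl ether, sulfide or amine.

The reactant, `[CH2:5]=[CH:9][CH2:3][S:8][C:2](=[CH2:1])c1cccnc1`, is a sulfide with two different carbon groups on S8. One is the vinyl unit just described: C2 is its inner carbon, and C1 is its terminal carbon, with two hydrogens. The other is an unbranched allyl chain: C3 is a methylene group attached to S8, C9 carries one hydrogen, and C5 is a terminal methylene end doubly bonded to C9. The pyridine ring has six ring atoms, one of them nitrogen, and it is attached to C2 through a ring carbon separated from that nitrogen by one other ring carbon. Among the reacting atoms, C2 alone bears a group other than hydrogen beyond the reacting chain.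

One carbon-carbon bond forms, C1-C5, joining the two methylene ends. One bond breaks, S8-C3. The remaining four bonds change in order: C2-S8 rises to a double bond, C3-C9 rises to a double bond, C1-C2 drops to a single bond, and C9-C5 drops to a single bond. At the saddle point, the reacting atoms C1, C2, S8, C3, C9 and C5 form a ring of six atoms, in a boat shape. What is new in the product, `[CH2:3]=[CH:9][CH2:5][CH2:1][C:2](=[S:8])c1cccnc1`, is a thioketone at C2, with the pyridine ring still on that carbon, and an open chain of four carbons, C1, C5, C9 and C3, ending in a methylene group at C3.

Gas phase, electronic energies, barriers from the reactant at its lowest located minimum; the geometries come from B3LYP-D3(BJ)/def2-SVP. The barrier of this step: 23.7 kcal/mol at B3LYP-D3(BJ)/def2-SVP; 31.7 kcal/mol at ωB97M-V/def2-TZVP; the move, +8.0 kcal/mol. For that change the class's median is +6.1 kcal/mol over 2,091 steps computed alike; eight of ten lie between +4.8 kcal/mol and +7.6 kcal/mol; this step lies over the upper end of that span. Add the class's median to a barrier at B3LYP-D3(BJ)/def2-SVP: in eight of ten or more of these steps the sum lay within 1.5 kcal/mol of the barrier at ωB97M-V/def2-TZVP; on a next step of the class allow for as much. Held against this step: the sum, 29.8 kcal/mol, lies 1.9 kcal/mol from the barrier at ωB97M-V/def2-TZVP, 31.7 kcal/mol: outside the allowance.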